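Six atoms make up the ring in which the bonds change at the saddle point of `C/[CH:6]=[CH:4]/[CH:2]=[CH2:9].N#C[C:7](C#N)=[CH2:1]>>C[C@H:6]1[CH:4]=[CH:2][CH2:9][C:7](C#N)(C#N)[CH2:1]1`: C9, C2, C4, C6, C1 and C7. Two molecules stand on the left. In `[CH2:9]=[CH:2]/[CH:4]=[CH:6]/C` a methyl group is attached to C6, and the chain runs from C6 through C4 and C2 to the methylene end C9, with double bonds at C4-C6 and C9-C2. In `[CH2:1]=[C:7](C#N)C#N` two cyano groups are attached to C7, which carries a double bond to the methylene end C1. Two bonds form: C9-C7 and C6-C1. C4-C6, C9-C2 and C7-C1 each drop to a single bond, and C2-C4 rises to a double bond. The product keeps both cyano groups on C7 and the methyl group on C6. The step drawn here, read from left to right, is a Diels-Alder reaction.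

The saddle point and the minima on both sides were optimised at B3LYP-D3(BJ)/def2-SVP in gas phase, and each other level named below is a single point on those structures. How high is the barrier at the level that found the structures? What do the other levels give for the same structures, and how far apart are the numbers? What follows is electronic energy at B3LYP-D3(BJ)/def2-SVP in the gas phase, with each barrier counted from the separated molecules, wherever nothing else is named. The calculation arrives at a barrier that comes to 7.8 kcal/mol in electronic energy above the separated molecules at B3LYP-D3(BJ)/def2-SVP in the gas phase. The first single point yields a barrier that comes to 17.7 kcal/mol in electronic energy above the separated molecules at B3LYP/def2-SVP//B3LYP-D3(BJ)/def2-SVP in the gas phase. A second single point returns a barrier that comes to 5.5 kcal/mol in electronic energy above the separated molecules at PBE0-D3(BJ)/def2-SVP//B3LYP-D3(BJ)/def2-SVP in the gas phase. Two further single points use one functional with two basis sets, and they give a barrier that comes to 10.0 kcal/mol in electronic energy above the separated molecules at M06-2X/6-31G(d)//B3LYP-D3(BJ)/def2-SVP in the gas phase and a barrier that comes to 12.9 kcal/mol in electronic energy above the separated molecules at M06-2X/def2-TZVP//B3LYP-D3(BJ)/def2-SVP in the gas phase.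

What of the two ends of the step? The level of the optimisation assigns them a reaction energy that comes to -42.5 kcal/mol in electronic energy between the separate, relaxed molecules of the two sides at B3LYP-D3(BJ)/def2-SVP in the gas phase. The first two single points bring a reaction energy that comes to -33.2 kcal/mol in electronic energy between the separate, relaxed molecules of the two sides at B3LYP/def2-SVP//B3LYP-D3(BJ)/def2-SVP in the gas phase and a reaction energy that comes to -52.7 kcal/mol in electronic energy between the separate, relaxed molecules of the two sides at PBE0-D3(BJ)/def2-SVP//B3LYP-D3(BJ)/def2-SVP in the gas phase. The remaining two bring a reaction energy that comes to -49.7 kcal/mol in electronic energy between the separate, relaxed molecules of the two sides at M06-2X/6-31G(d)//B3LYP-D3(BJ)/def2-SVP in the gas phase and a reaction energy that comes to -44.3 kcal/mol in electronic energy between the separate, relaxed molecules of the two sides at M06-2X/def2-TZVP//B3LYP-D3(BJ)/def2-SVP in the gas phase.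

How large is each gap between a barrier and the one at the level of the optimisation? The opening gap belongs to the dispersion term: at B3LYP-D3(BJ)/def2-SVP, in electronic energy, the D3(BJ) dispersion term lowers the barrier, counted from the separated molecules, by 9.9 kcal/mol. For the next single point, from B3LYP-D3(BJ)/def2-SVP to PBE0-D3(BJ)/def2-SVP//B3LYP-D3(BJ)/def2-SVP the barrier, counted from the separated molecules, falls by 2.3 kcal/mol; both barriers are in electronic energy in the gas phase. With the third single point, from B3LYP-D3(BJ)/def2-SVP to M06-2X/6-31G(d)//B3LYP-D3(BJ)/def2-SVP the barrier, counted from the separated molecules, rises by 2.2 kcal/mol; both barriers are in electronic energy in the gas phase. With the fourth, from B3LYP-D3(BJ)/def2-SVP to M06-2X/def2-TZVP//B3LYP-D3(BJ)/def2-SVP the barrier, counted from the separated molecules, rises by 5.1 kcal/mol; both barriers are in electronic energy in the gas phase.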